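In `COC(=O)[C@@:6]12[C@@H](OC)C[C@@H:1]([CH:9]=[CH:5]1)[O:8][C:4]2=O>>COC(=O)[C:6]1=[CH:5][CH:9]=[CH:1]C[C@@H]1OC.O=[C:4]=[O:8]`, the bridgehead carbon C6 carries a methyl ester group and is bonded to a ring carbon bearing a methoxy group, while the other bridgehead, C1, carries one hydrogen and is bonded to a ring methylene carbon. As drawn, from left to right, this step is a retro-Diels-Alder loss of carbon dioxide from the bicyclic adduct of a 2-pyrone and an alkene. The reactant `COC(=O)[C@@:6]12[C@@H](OC)C[C@@H:1]([CH:9]=[CH:5]1)[O:8][C:4]2=O` has three bridges of two atoms each between C6 and C1, and each pair of bridges forms a six-membered ring. The first bridge is the alkene pair C5 and C9, each with one hydrogen, C5 on C6 and C9 on C1. The second is the lactone unit, in which C4 bears the carbonyl oxygen and is bonded to C6, and the ring oxygen O8 is bonded to C1. The third is the saturated pair of the methoxy-bearing carbon and the methylene carbon. Two bonds break: C6-C4 and C1-O8. The atoms C4 and O8 leave with the carbonyl oxygen as `O=[C:4]=[O:8]`, and O8-C4 gains double-bond character. C6-C5 rises to a double bond, C9-C1 rises to a double bond, and C5-C9 drops to a single bond. The product `COC(=O)[C:6]1=[CH:5][CH:9]=[CH:1]C[C@@H]1OC` is a single six-membered ring holding a conjugated diene that runs from C6 to C1, with the ester group now on an alkene carbon. Gas phase, electronic energies, barriers from the reactant at its lowest located minimum; the geometries come from B3LYP-D3(BJ)/def2-SVP. From M06-2X/def2-TZVP to ωB97M-V/def2-TZVP this step's barrier goes from 35.1 kcal/mol to 34.5 kcal/mol: by -0.6 kcal/mol. Its class, 244 steps computed alike, has a median of -0.5 kcal/mol for that change, with eight of ten from -0.7 kcal/mol to -0.2 kcal/mol: this step lies inside that span. What carries over to a next step computed alike is the barrier at M06-2X/def2-TZVP plus the class's median, with an allowance of 0.3 kcal/mol, as an estimate of the barrier at ωB97M-V/def2-TZVP: of the steps counted, eight of ten or more bear that out. This step itself: 35.1 kcal/mol at M06-2X/def2-TZVP against 34.5 kcal/mol at ωB97M-V/def2-TZVP, 0.6 kcal/mol apart; with the median added 34.6 kcal/mol, 0.1 kcal/mol apart: within the allowance. The 244 steps counted include this step.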